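The forecaster could see two drawn molecules, the product and the bonds that change. It had no geometry, no energy and no bond order of any kind. To name the players: partner A is `C[C:9](N)=[O:5]`, which bears O5 and C9, and partner B is `C=[CH:4][NH:6]N`, which bears C4 and N6.

What must happen can be read off the drawings. C9-N6 forms and O5-C4 forms, while N6-C4 breaks. The carbonyl bond C9-O5 drops to a single bond. C9 ends as a carbon with four single bonds, to a methyl group, an amino group, N6 and O5. The reacting atoms C9, O5, C4 and N6 form a ring of four atoms at the transition state.

How high did the forecaster think the climb would be? The forecaster reasoned that an exchange across four centres is disfavoured by its orbitals. It reasoned that the amino group stabilises the carbonyl of the amide, so that making C9 tetrahedral should cost that stabilisation. The forecaster argued that N6 is conjugated with the alkene, and that cutting it from C4 would give up this conjugation too. Neither molecule was expected to be activated toward the other. A high barrier was the guess.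

Where on the path did it place the saddle point? The forecaster thought that the product should lie above the separated reactants, and that this would push the transition state toward the product side, making it late. The two carbon-nitrogen bonds in the ring were expected to be stretched partial bonds.

Now the geometry of the optimised saddle point. It has a single imaginary frequency of 534i cm-1, and the path has a single stage. The new bond to nitrogen appears with C9-N6 measuring 1.56 Å at the transition state, against C9-N6 measuring 1.45 Å at the product end of the path. On this distance, the blind forecast of 1.90 Å for C9-N6 at the transition state came out 0.34 Å too long.

The bond that nitrogen gives up comes next. It starts with N6-C4 measuring 1.38 Å at the reactant end of the path, and the saddle point shows N6-C4 measuring 1.64 Å at the transition state. The forecast of 1.98 Å for N6-C4 came out 0.34 Å too long. The third bond of the exchange is found with O5-C4 measuring 1.70 Å.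

How far has each bond come? A word on terms: by bond order is meant the Wiberg bond order in the IAO basis, by charge the IAO charge, at B3LYP-D3(BJ)/def2-SVP. In these terms C9-N6 has covered 81% of the way to its product bond order at the transition state, and O5-C4 has covered 53% of the way to its product bond order. For the breaking bond, N6-C4 has covered 41% of the way to its product bond order. The carbonyl bond shows a C9-O5 bond order of 1.05. Over the whole set, the three forming and breaking bonds have made 58% of their change in bond order on average. As to the place of the saddle point on the path, the blind forecast that the transition state would be late does not hold: the transition state is central.

What does the ring cost? The convention for energies: what follows is electronic energy at ωB97M-V/def2-TZVP on geometries from B3LYP-D3(BJ)/def2-SVP in the gas phase wherever nothing else is named, with each barrier counted from the separated molecules. Split into its parts, the 40.3 kcal/mol of electronic energy to distort partner A, the 38.3 kcal/mol of electronic energy to distort partner B and the electronic interaction energy of -21.2 kcal/mol between them add up to the barrier of 57.4 kcal/mol in electronic energy above the separated molecules at B3LYP-D3(BJ)/def2-SVP in the gas phase. A second functional on the same structures yields a 58.1 kcal/mol barrier in electronic energy above the separated molecules at M06-2X/def2-TZVP//B3LYP-D3(BJ)/def2-SVP in the gas phase. The value to be judged is a 56.5 kcal/mol barrier in electronic energy above the separated molecules at ωB97M-V/def2-TZVP//B3LYP-D3(BJ)/def2-SVP in the gas phase. For the height of the climb, the blind forecast of 55.0 kcal/mol for the barrier in electronic energy above the separated molecules at ωB97M-V/def2-TZVP//B3LYP-D3(BJ)/def2-SVP in the gas phase came out 1.5 kcal/mol too low, which counts as a hit.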